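Let us look at what stands on the board: `O=C([C@H]1C[C@H:8]2[CH:9]=[CH:5][C@@H:3]1[N:4]=[N:7]2)C(F)(F)F>>O=C([C@H]1C[CH:8]=[CH:9][CH:5]=[CH:3]1)C(F)(F)F.[N:7]#[N:4]`. On the left we have a ring of six carbons, with N4 and N7 as a two-atom bridge across it. N4 sits on C3 and N7 sits on C8. C3 has two carbon neighbours in the ring: C5, and the carbon that carries the carbonyl with its trifluoromethyl group. C8 has C9 and a methylene as its carbon neighbours. C5 and C9 are joined by the one carbon-carbon double bond of the left side.

Reading across to the right, C8-N7 and N4-C3 break, and the two nitrogens leave as dinitrogen. In the ring, C8-C9 rises to a double bond, C3-C5 rises to a double bond, and C5-C9 drops to a single bond. N7-N4 is drawn double on the left and triple on the right.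

The step drawn here, read from left to right, is a retro-Diels-Alder loss of dinitrogen from the bridged adduct of an azine and an alkene or allene.

We want a number for the climb to the saddle point, and any such number belongs to a level. The saddle point and the minima on both sides were optimised at B3LYP-D3(BJ)/def2-SVP, and every other level we use is a single point on those structures. What does going to each of those levels do to the barrier? And how high is the barrier at each of them?

Energies are given in electronic energy at B3LYP-D3(BJ)/def2-SVP in the gas phase and a barrier is counted from the reactant at its lowest located minimum, unless something else is named.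

We begin with the level that shares its basis set with the geometry's own. With B3LYP-D3(BJ)/def2-SVP as the reference, B3LYP/def2-SVP//B3LYP-D3(BJ)/def2-SVP moves the barrier, counted from the reactant at its lowest located minimum, by no more than 0.5 kcal/mol, in electronic energy in the gas phase: the two values count as about the same. Next we write down the three levels on the other basis set, one functional after another. For the first of the three, with B3LYP-D3(BJ)/def2-SVP as the reference, M06-2X/def2-TZVP//B3LYP-D3(BJ)/def2-SVP gives a barrier, counted from the reactant at its lowest located minimum, that is 2.3 kcal/mol higher, in electronic energy in the gas phase. Then, for the second, with B3LYP-D3(BJ)/def2-SVP as the reference, PBE0-D3(BJ)/def2-TZVP//B3LYP-D3(BJ)/def2-SVP gives a barrier, counted from the reactant at its lowest located minimum, that is 2.5 kcal/mol higher, in electronic energy in the gas phase. Finally, for the third, with B3LYP-D3(BJ)/def2-SVP as the reference, ωB97X-D/def2-TZVP//B3LYP-D3(BJ)/def2-SVP gives a barrier, counted from the reactant at its lowest located minimum, that is 3.5 kcal/mol higher, in electronic energy in the gas phase.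

With the shifts on the board, we turn to the barriers themselves, in the same order of levels. Keeping the structures of the saddle point and of the minima on both sides as B3LYP-D3(BJ)/def2-SVP gave them, the barrier in electronic energy above the reactant at its lowest located minimum in the gas phase is 6.7 kcal/mol at B3LYP-D3(BJ)/def2-SVP, 6.2 kcal/mol at B3LYP/def2-SVP, 9.0 kcal/mol at M06-2X/def2-TZVP, 9.2 kcal/mol at PBE0-D3(BJ)/def2-TZVP and 10.2 kcal/mol at ωB97X-D/def2-TZVP.

Now the other end of the path, with `O=C([C@@H]1C=CC=CC1)C(F)(F)F` and `N#N` as separate molecules. Where does that end lie relative to the reactant at each level? We begin again from the geometry's own level, which gives a reaction energy of -34.4 kcal/mol at B3LYP-D3(BJ)/def2-SVP in the gas phase, in electronic energy, between the separate, relaxed molecules of the two sides. Beside it we write a reaction energy of -39.5 kcal/mol at B3LYP/def2-SVP//B3LYP-D3(BJ)/def2-SVP in the gas phase, in electronic energy, between the separate, relaxed molecules of the two sides. The next line on the board carries a reaction energy of -39.6 kcal/mol at M06-2X/def2-TZVP//B3LYP-D3(BJ)/def2-SVP in the gas phase, in electronic energy, between the separate, relaxed molecules of the two sides. Under it stands a reaction energy of -30.3 kcal/mol at PBE0-D3(BJ)/def2-TZVP//B3LYP-D3(BJ)/def2-SVP in the gas phase, in electronic energy, between the separate, relaxed molecules of the two sides. The list closes with a reaction energy of -38.2 kcal/mol at ωB97X-D/def2-TZVP//B3LYP-D3(BJ)/def2-SVP in the gas phase, in electronic energy, between the separate, relaxed molecules of the two sides.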